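Which bonds form and which break in `C[C:2](C)=[CH2:3].[H]/N=[CH:7]/[O:6]N>>[H]/N=[CH:7]/[C:2](C)(C)[CH2:3][O:6]N`, what barrier does that take, and where does this step stand among its like?

What changes in this step is this: a carbon-carbon bond forms, a carbon-oxygen bond forms, a carbon-oxygen bond breaks and a carbon-carbon double bond becomes a single bond; the class of this step holds steps that start from two molecules, taken from a public data set and computed anew, that share one pattern of such changes with it. The class takes in which changing bonds share an atom and leaves out all else in a structure; in size the members go up to 10 non-hydrogen atoms.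

Take the bonds by their labels. C2-C7 forms, C3-O6 forms, C7-O6 breaks, and C2-C3 drops to a single bond. One molecule, `[CH2:3]=[C:2](C)C`, is isobutene: C2 bears two methyl groups and is joined by the double bond to C3, a methylene end with two hydrogens. The other, `[H]/N=[CH:7]/[O:6]N`, is an open chain of four heavy atoms. Its C7 bears one hydrogen, a doubly bonded nitrogen with a hydrogen of its own, and O6. O6 carries an amino group. At the saddle point C2, C3, O6 and C7 make up a ring of four atoms. In the product, `[H]/N=[CH:7]/[C:2](C)(C)[CH2:3][O:6]N`, C2 has four carbon neighbours: its two methyl groups, C3 and C7. C3 now bears O6 with its amino group, and C7 bears C2 where it bore O6.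

Barriers from the separated molecules, in electronic energy, in the gas phase, on geometries optimised at B3LYP-D3(BJ)/def2-SVP. This step's barrier is 64.9 kcal/mol at M06-2X/def2-TZVP and 63.2 kcal/mol at ωB97M-V/def2-TZVP: it moves by -1.7 kcal/mol. The class's own record, 179 steps computed alike: a median move of -2.8 kcal/mol, eight of ten from -4.1 kcal/mol to -1.7 kcal/mol: this step lies at the upper edge of that span. What carries over to a next step computed alike is the barrier at M06-2X/def2-TZVP plus the class's median, with an allowance of 1.3 kcal/mol, as an estimate of the barrier at ωB97M-V/def2-TZVP: it held in eight of ten or more of these steps. This step's own barriers, 64.9 kcal/mol at M06-2X/def2-TZVP and 63.2 kcal/mol at ωB97M-V/def2-TZVP, differ by 1.7 kcal/mol; once the median is added the distance is 1.1 kcal/mol (the sum: 62.1 kcal/mol): within the allowance. This step is one of the 179 steps counted.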